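`O=[N+]([O-])c1ccc(-c2ccc[c:8]([N+:6]#[C-:4])c2)cc1`

C8-C4 forms and C8-N6 breaks in the reaction as drawn: `O=[N+]([O-])c1ccc(-c2ccc[c:8]([N+:6]#[C-:4])c2)cc1>>O=[N+]([O-])c1ccc(-c2ccc[c:8]([C:4]#[N:6])c2)cc1`. The step drawn here, read from left to right, is a rearrangement of an isocyanide to a nitrile.

On the left stands an isocyanide built on a biaryl: two benzene rings joined by a single carbon-carbon bond. One ring carries a nitro group para to that bond. The other ring carries the isocyano group on C8, meta to the bond between the rings. C8 is an aromatic ring carbon with no hydrogen, and each of its two ring neighbours bears one hydrogen. In the isocyanide N6 is the atom attached to the ring: it is bonded to C8 on one side and by a triple bond to C4 on the other, and it carries a formal positive charge. C4 is the terminal atom, bonded to N6 alone, and it carries a formal negative charge.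

On the right stands a nitrile, with a cyano group on C8. Here C4 is the atom attached to the ring: it is bonded to C8 on one side and by a triple bond to N6 on the other. N6 is the terminal atom, bonded to C4 alone, and neither atom of the cyano group carries a formal charge. The new bond joins the ring carbon to the atom that is terminal in the isocyanide, and the bond that is gone joined that ring carbon to the atom that is terminal in the nitrile.

Both levels are run on one set of geometries, from B3LYP-D3(BJ)/def2-SVP; each reaction energy is taken between the reactant and the product, each at its lowest located minimum; the energies are electronic, in the gas phase. At B3LYP-D3(BJ)/def2-SVP this step's reaction energy is -19.1 kcal/mol; at B3LYP-D3(BJ)/def2-TZVP it is -20.7 kcal/mol, a shift of -1.6 kcal/mol. In this class, with 192 steps counted, shifts run from -1.7 kcal/mol to -1.3 kcal/mol in eight cases of ten, with a median of -1.6 kcal/mol; this step, one of those counted, lies inside that span. For a further step in this class, its reaction energy at B3LYP-D3(BJ)/def2-SVP less 1.6 kcal/mol stands for the one at B3LYP-D3(BJ)/def2-TZVP, usually to within 0.3 kcal/mol, as far as that span reaches from the median; such a margin covers the move from one level to the other and says nothing of the error left at the second. On this step -19.1 kcal/mol less 1.6 kcal/mol gives -20.7 kcal/mol, which is the value computed at B3LYP-D3(BJ)/def2-TZVP to the tenth.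

How often such an estimate holds was counted on some computed cases of the class; for further cases it may hold less often.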